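The first thought on seeing `c1cccc2C=C([C:8](=O)[O-:1])[C@](OCc3cc(no3)-c3ccc4c(cccc4)c3)(Oc12)C(F)(F)F.c1cc(F)ccc1[CH2:7][Br:3]>>c1c2c(O[C@@](C(=C2)[C:8]([O:1][CH2:7]c2ccc(cc2)F)=O)(C(F)(F)F)OCc2cc(no2)-c2ccc3ccccc3c2)ccc1.[Br-:3]` would be of backside attack at the benzylic carbon C7. O1 should bond to C7 and Br3 should leave from the opposite side. In kind, the step is a substitution of halide by a carboxylate. In the drawing O1 stands on the carboxylate carbon C8 and bears the negative charge, and C7 is a methylene carbon that carries Br3 and a fluorinated benzene ring. O1-C7 forms and C7-Br3 breaks.

The forecaster reasoned that an anion and a polar neutral molecule would bind each other strongly. It argued that this binding would raise the barrier even for a downhill step. The forecaster judged the step clearly exothermic since a localized carboxylate charge would become a bromide ion able to hold charge. It expected an early transition state. The forecaster reasoned that the benzene ring would overlap with the p-like orbital at C7 and would stabilize the transition state. The forecaster thought that conjugation to the ring alkene and the nearby trifluoromethyl group would weaken the nucleophile somewhat. That weakening should raise the barrier slightly and shift the transition state a little toward the product side. The carbon-bromine bond should be stretched at the saddle point, and the forming oxygen-carbon bond should remain long. The forecaster concluded with one figure for the barrier and one length for each of these two bonds.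

The energies and geometries were computed with OrbMol v2, which is a neural network potential. Throughout, values are gas-phase free energy (low modes treated after Grimme, 1 atm and 298 K), counted from the complex of both partners, except where stated. The calculation gives a barrier of 14.7 kcal/mol; the blind forecast of 12.0 kcal/mol for the barrier came out 2.7 kcal/mol too low. The optimised transition state has O1-C7-Br3 at 167° in the transition state. For the bonding, Wiberg bond orders and charges come from GFN2-xTB. The saddle point shows a bond order of 0.50 for C7-Br3 at the saddle point, beside a bond order of 0.28 for O1-C7 and a bond order of 1.42 for C8-O1. The substrate has given up charge at the saddle point, and the fluorobenzyl bromide has taken up charge at the transition state. The carbon-bromine bond comes next: the reactant has a C7-Br3 separation of 1.97 Å at the path's start, and the saddle point has C7-Br3 at 2.46 Å in the transition structure. The guess of 2.32 Å for C7-Br3 came out 0.14 Å too short. On the oxygen side, the product has O1-C7 at 1.46 Å at the path's end, and the saddle point has O1-C7 at 2.05 Å at the saddle point. The forecast of 2.03 Å for O1-C7 ended up 0.02 Å too short. The barrier rests on a single starting conformer. The potential imitates ωB97M-V with def2-TZVPD.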